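`[Pd+:5](<-[P:3](C(C)(C)C)(C(C)(C)C)C(C)(C)C)(<-[OH:2][B-:4](O)(O)[c:6]1sccc1)[c:1]1c(C(=O)/C=C/c2cc(c(cc2)OC)OC)cc2ccccc2n1`

Next to palladium Pd5 sit a quinolinyl ring bound at C1, a phosphine held through P3 and a boronate held through O2. The quinolinyl ring carries, on the carbon beside C1, an enone chain that ends in a dimethoxyphenyl ring. The step is `[Pd+:5](<-[P:3](C(C)(C)C)(C(C)(C)C)C(C)(C)C)(<-[OH:2][B-:4](O)(O)[c:6]1sccc1)[c:1]1c(C(=O)/C=C/c2cc(c(cc2)OC)OC)cc2ccccc2n1>>[Pd:5](<-[OH:2][B:4](O)O)(<-[P:3](C(C)(C)C)(C(C)(C)C)C(C)(C)C)([c:6]1cccs1)[c:1]1c(C(=O)/C=C/c2cc(c(cc2)OC)OC)cc2ccccc2n1`. The drawing shows a transmetalation from a bound boronate. On the left of the arrow, Pd5 carries a positive charge and B4 a negative one, and B4 holds O2, further hydroxyl groups and a thienyl ring through C6, the carbon beside sulfur. On the right, both charges are gone, and palladium holds C1, C6, P3 and the oxygen O2 of neutral boric acid. The phosphine is tri-tert-butylphosphine, bound through P3. The drawing leaves it out, but C6 bridges B4 and Pd5 from the start. Pd5-C6 forms and C6-B4 breaks. OrbMol v2 (a neural network potential) yielded the geometries and energies.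

The forecaster took the centre for a cationic square-planar one, in which the boronate held on through O2 and the electron-rich thienyl carbon C6 already leaned in opposite P3, and it judged the organisation of the step largely done. In its view the step was eased by the nucleophilic carbon beside sulfur, by the neutralising of the separated charges along the path, which the gas phase strongly favoured, and by boron regaining a planar geometry with oxygen donating into its empty orbital. Against this it set the crowding from the phosphine and the strong hold of P3 on the site opposite, which it thought would keep the new bond somewhat long. It also reasoned that C1 weakened O2 opposite it, leaving the boric acid only weakly held and limiting the driving force, though the end still looked clearly downhill. The barrier was taken to be modest, mostly the cost of stretching C6-B4 and rotating the ring towards palladium, with a saddle point fairly early to middling.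

The potential approximates ωB97M-V with def2-TZVPD. At the saddle point C6 stands opposite P3, and O2 opposite C1. Pd5-C6 is 2.32 Å at the start, 2.14 Å in the transition structure and 2.04 Å at the end, and C6-B4 is 1.67 Å at the start and 1.96 Å in the transition structure. The guess for the forming bond at the saddle point, 2.18 Å, turned out 0.04 Å too long, and for the breaking bond at the transition state the forecast came to 1.87 Å, 0.09 Å too short. Pd5-C1 stays at 1.96 Å throughout. The angle C1-Pd5-C6 reads 87° in the transition state, against 96° at the start and 82° at the end. At the start the angle C1-Pd5-O2 is 165°, at the saddle point 163°, at the end 159°. The sum of the three oxygen-boron-oxygen angles at B4 is 332° at the start, 343° at the saddle and 360° at the end. Counting starts at the starting minimum, with gas-phase electronic energy. The step takes a climb of 5.0 kcal/mol to the saddle point. One initial conformer underlies the barrier. On the barrier the forecaster offered 10.0 kcal/mol, which is 5.0 kcal/mol too high. The second minimum sits 8.9 kcal/mol below the first, which leaves a return barrier of 13.9 kcal/mol. On the end minus the start the forecaster offered -13.0 kcal/mol, which is 4.1 kcal/mol too low. The remaining steps of the cycle were left out.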